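`C1CC(NC(c2c(c3c([n:4]c2)c(ccc3)C)O)=O)CCC1.C[CH2:5][Br:9]`

Two bonds concern you here, N4-C5 and C5-Br9, and the drawing names both: `C1CC(NC(c2c(c3c([n:4]c2)c(ccc3)C)O)=O)CCC1.C[CH2:5][Br:9]>>N(C(=O)c1c[n+:4](c2c(C)cccc2c1O)[CH2:5]C)C1CCCCC1.[Br-:9]`. N4-C5 forms and C5-Br9 breaks. The drawing shows a displacement of halide from an alkyl halide by a pyridine-type nitrogen.

What stands around the reacting atoms? N4 is a ring nitrogen, flanked by a ring carbon that bears one hydrogen and by a fusion carbon shared by the two rings. A methyl group sits on the ring carbon next to that fusion carbon. On the other side of N4, the ring carbon beyond its hydrogen-bearing neighbour carries the cyclohexyl amide group, and the hydroxy group stands on the carbon after that. In the bromoethane, C5 is a methylene carbon bonded to a methyl group and to Br9. In the products, N4 carries a formal positive charge and Br9 stands alone as an anion.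

You have three questions, then. How long are the two bonds at the saddle point? Which partner gives up charge there? And how high is the barrier?

Two lengths give you the scale: you have C5-Br9 of length 1.95 Å at the path's reactant end and N4-C5 measuring 1.49 Å at the path's product end. Against these, the calculation finds lengths of 1.94 Å for N4-C5 and 2.59 Å for C5-Br9 at the saddle point. And the angle at C5? You get N4-C5-Br9 at 163° in the transition state.

Now the bonding itself, and here GFN2-xTB yielded both the charges and the Wiberg bond orders. You read a bond order of 0.40 for N4-C5 at the saddle point and a bond order of 0.47 for C5-Br9. Which way does charge go? Here the substrate has given up charge at the transition state, and the bromoethane has taken up charge at the saddle point.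

For the height, numbers mean gas-phase electronic energy, measured from the two partners' complex, if nothing else is said. Coordinates and energies were computed with OrbMol v2, a neural network potential. How high is it, then? This step carries a 37.5 kcal/mol barrier. The barrier comes from a single starting conformer. The potential stands in for ωB97M-V in def2-TZVPD.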